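Notes to self: start at the reactant end of the path, where no bond has started to change and both molecules are still whole: `C1CCC([C:9]([CH:4]=[C:5]=[O:2])=[O:8])C1.C[C:10](C(F)(F)F)=[O:7]>>C[C@:10]1(C(F)(F)F)[O:8][C:9](C2CCCC2)=[CH:4][C:5](=[O:2])[O:7]1`. As drawn, from left to right, this step is a [4+2] cycloaddition of an alpha-oxoketene with a carbonyl compound to a 1,3-dioxin-4-one.

Left-hand molecule: `[O:2]=[C:5]=[CH:4][C:9](=[O:8])C1CCCC1`. C9 is a ketone carbon, with O8 as its carbonyl oxygen and a cyclopentyl group on one side. Its other neighbour is C4, which bears one hydrogen and belongs to the ketene unit. C5 is the central ketene carbon, doubly bonded to C4 on one side and to O2 on the other. Read along the chain, O8, C9, C4 and C5 make up the four-atom stretch of this step.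

Right-hand molecule: `C[C:10](=[O:7])C(F)(F)F`, a ketone as well. Its carbonyl carbon C10 carries O7, a methyl group and a trifluoromethyl group. C10 and O7 make up the two-atom stretch.

Now the bonds, taken one at a time. Two bonds form: O8-C10 is a new bond at one end of the four-atom stretch, and C5-O7 is a new bond at the other end. No atom leaves, and no bond between atoms already joined is lost. C9-C4 rises to a double bond. O8-C9 drops to a single bond. C4-C5 drops to a single bond. C10-O7 drops to a single bond. O2 stays on C5 as a carbonyl oxygen, drawn with a double bond at both ends of the step.

The product is `C[C@@:10]1(C(F)(F)F)[O:7][C:5](=[O:2])[CH:4]=[C:9](C2CCCC2)[O:8]1`. Its ring is six-membered. Going round it, the atoms are C10, O8, C9, C4, C5 and O7, with O7 joined back to C10.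

What each reacting atom bears in that product, as drawn: C10 holds the methyl group and the trifluoromethyl group beside its two ring oxygens, O7 and O8, and it is a stereocentre. C9 holds the cyclopentyl group next to O8. C4 holds its one hydrogen, between C9 and C5. C5 holds O2 next to O7.

Energies are electronic, at B3LYP-D3(BJ)/def2-SVP in the gas phase, counted from the complex of the two partners; how far a bond has come means the share made of its change in Wiberg bond order between the path's two ends. The barrier comes to 5.5 kcal/mol, the reaction energy to -24.0 kcal/mol. At the saddle point O8-C10 measures 2.03 Å (bond order 0.25) and C5-O7 measures 2.06 Å (bond order 0.22). At the saddle point the two forming bonds have come 24% of their way on the mean; its class, 91 steps computed alike, has a median of 24%, with eight of ten from 21% to 31%: this step lies inside that span. Cut in two at their median reaction energy, -23.1 kcal/mol, these steps part so: the more downhill half has its saddle points at a median of 23%, the other half at 27%: in this class the bonds have come less far at the saddle points of the more downhill steps; this step is of the more downhill half. Over 116 classes computed alike the classes' saddle points lie at a median of 27% in the most downhill third of the classes, by their median reaction energies (-107.7 kcal/mol to -31.9 kcal/mol), of 40% in the middle third and of 51% in the third at the uphill end (-6.0 kcal/mol to +37.8 kcal/mol); this step's class, at -23.1 kcal/mol, stands in the middle third; for related steps textbooks know this direction, the more downhill the earlier the saddle point, as the Hammond postulate. On a next step of this step's class allow for 7 points to either side of the class's median: eight of ten or more of its steps lie within that; less far the more downhill that next step is.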